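What could a forecaster see here, and what could it not? It saw the drawn structures, the bonds that change, the level, the medium and the question asked; it saw no number of the calculation. The step as drawn runs `N#Cc1cccc(/[N:2]=[CH:5]/[C:4](C(F)(F)F)=[N+:7]=[N-:3])c1>>N#Cc1cccc(-[n:2]2[cH:5][c:4](C(F)(F)F)[n:7][n:3]2)c1`. As drawn, from left to right, this step is a ring closure of an alpha-diazoimine to a 1,2,3-triazole.

What can be read off that drawing with certainty? On the left stands an open chain. N2 bears an aryl ring with a cyano group on it and is double-bonded to C5. C5 carries one hydrogen and is joined to C4. C4 bears the trifluoromethyl group and is double-bonded to N7, which is double-bonded in turn to N3. N7 has a formal positive charge and N3 a formal negative charge. On the right stands a triazole, a five-membered ring. As drawn, N2-N3 forms and no bond breaks. With localised bonds in the ring, N2-C5 and C4-N7 drop to single bonds and C5-C4 rises to a double bond.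

What does the drawing leave open? It gives no height for the barrier, no distance at the saddle point and no place for that point on the path. The forecaster reasoned that the geometry of the imine would leave the lone pair of N2 pointing toward the diazo terminus. It expected that curling the chain would cost little. The forecaster pictured the closure as a donation from N2 into the diazo unit. It reasoned that the trifluoromethyl group on C4 would make the diazo terminus less electron-rich. It reasoned that the cyano-bearing aryl ring would make N2 a weaker donor. The forecaster argued that both effects would raise the barrier, but its reasoning on the first was mistaken: a less electron-rich terminus is a better acceptor for the lone pair of N2. It judged that the driving force from forming the triazole would be large. The forecaster concluded that the transition state would come before the midpoint of bond formation and that the new bond would still be long there. It guessed a figure for the barrier and a figure for the N2-N3 distance, and it expected an early transition state.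

An energy means nothing until its reference is fixed: unless the sentence names something else, read every energy as free energy (harmonic, 1 atm) at ωB97M-V/def2-TZVP on geometries from B3LYP-D3(BJ)/def2-SVP in the gas phase and every barrier as measured from the minimum at the reactant end of the path. How far apart do the two ends lie? The computed path has a -19.2 kcal/mol reaction energy between the minima at the two ends of the path, in free energy (harmonic, 1 atm) at ωB97M-V/def2-TZVP//B3LYP-D3(BJ)/def2-SVP in the gas phase.

Does a surrounding medium change the barrier? Going from the gas phase to a conductor-like polarizable continuum model of acetonitrile at B3LYP-D3(BJ)/def2-SVP, in electronic energy, moves the barrier, counted from the minimum at the reactant end of the path, by 0.4 kcal/mol: the two values count as about the same. A second test: going from the gas phase to a conductor-like polarizable continuum model of toluene at B3LYP-D3(BJ)/def2-SVP, in electronic energy, moves the barrier, counted from the minimum at the reactant end of the path, by 0.2 kcal/mol: the two values count as about the same.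

How much does the answer hang on the method? On the geometries optimised at B3LYP-D3(BJ)/def2-SVP, the saddle point's and those of the minima on both sides, the barrier in free energy (harmonic, 1 atm) above the minimum at the reactant end of the path in the gas phase comes to 6.6 kcal/mol at B3LYP-D3(BJ)/def2-SVP, 7.9 kcal/mol at B3LYP-D3(BJ)/def2-TZVP, 11.4 kcal/mol at M06-2X/def2-TZVP, 9.7 kcal/mol at ωB97X-D/def2-TZVP and 9.3 kcal/mol at ωB97M-V/def2-TZVP. The blind forecast of 16.0 kcal/mol for the barrier in free energy (harmonic, 1 atm) above the minimum at the reactant end of the path at ωB97M-V/def2-TZVP//B3LYP-D3(BJ)/def2-SVP in the gas phase proved 6.7 kcal/mol too high.

A barrier still says nothing about the shape of the saddle point. What is the distance across the forming bond? The scale comes from the closed ring, with N2-N3 at 1.36 Å at the product end of the path. The saddle point itself has N2-N3 at 2.30 Å at the transition state. The forecast of 2.10 Å for N2-N3 proved 0.20 Å too short.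

A distance is only geometry, and bonding needs a measure of its own: bond orders are Wiberg bond orders in the IAO basis and charges are IAO charges, at B3LYP-D3(BJ)/def2-SVP. How far has the new bond come? The optimised structure carries a bond order of 0.29 for N2-N3 at the transition state, and N2-N3 has covered 20% of the way to its product bond order. Elsewhere in the chain, the saddle point has a bond order of 1.20 for C5-C4, a bond order of 1.67 for N2-C5 and a bond order of 2.27 for N7-N3. Along the path the bonds change in one stage. Where on the path does that place the saddle point? The blind forecast that the transition state would be early holds: this is an early transition state.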